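`C=[CH:2][N@@H+:4](C)[O-:7]`

Two bonds to deal with. C2-O7 forms. N4-C2 breaks. That is the whole list, and I hold on to it.

I write the reaction down: `C=[CH:2][N@@H+:4](C)[O-:7]>>C=[CH:2][O:7][NH:4]C`. The reactant is `C=[CH:2][N@@H+:4](C)[O-:7]`. N4 carries a formal positive charge and four neighbours: the vinyl carbon C2, a methyl group, one hydrogen, and O7. O7 carries the formal negative charge and is bonded to N4 alone. The product is `C=[CH:2][O:7][NH:4]C`. There O7 stands between C2 and N4, and both formal charges are gone. The methyl group and the hydrogen remain on N4. The vinyl group keeps its double bond as drawn.

So the vinyl carbon moves from nitrogen to the neighbouring oxygen. The nitrogen-oxygen bond is drawn single on both sides, and I leave it alone. At the saddle point the reacting atoms C2, N4 and O7 form a ring of three atoms. I commit to that shape and move on.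

The saddle point and the minima on both sides of it were optimised at B3LYP-D3(BJ)/def2-SVP in the gas phase. The other levels are single points on those geometries.

Now my questions. How high is the climb to this three-atom ring? By how much does the number move when the level changes? Which way does each change go?

I fix the convention before any energy: what follows is electronic energy at B3LYP-D3(BJ)/def2-SVP in the gas phase wherever nothing else is named, with each barrier counted from the minimum at the reactant end of the path.

Shifts come before absolute values. I take the level with the same basis set to start with: set against B3LYP-D3(BJ)/def2-SVP, B3LYP/def2-SVP//B3LYP-D3(BJ)/def2-SVP moves the barrier, counted from the minimum at the reactant end of the path, by 0.7 kcal/mol, which counts as about the same, both in electronic energy in the gas phase.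

Next the other level: set against B3LYP-D3(BJ)/def2-SVP, M06-2X/def2-TZVP//B3LYP-D3(BJ)/def2-SVP raises the barrier, counted from the minimum at the reactant end of the path, by 2.4 kcal/mol, both in electronic energy in the gas phase.

Now the barriers themselves, in that order of levels. For the geometry's own level the calculation finds a 29.3 kcal/mol barrier in electronic energy above the minimum at the reactant end of the path at B3LYP-D3(BJ)/def2-SVP in the gas phase.

The single point that comes next yields a 28.5 kcal/mol barrier in electronic energy above the minimum at the reactant end of the path at B3LYP/def2-SVP//B3LYP-D3(BJ)/def2-SVP in the gas phase.

The remaining single point comes out as a 31.7 kcal/mol barrier in electronic energy above the minimum at the reactant end of the path at M06-2X/def2-TZVP//B3LYP-D3(BJ)/def2-SVP in the gas phase.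

One question is left. Where does the product end of the path lie relative to the reactant end? I go through the levels once again. The optimisation level has a -26.2 kcal/mol reaction energy in electronic energy between the minima at the two ends of the path at B3LYP-D3(BJ)/def2-SVP in the gas phase.

Then comes a -27.8 kcal/mol reaction energy in electronic energy between the minima at the two ends of the path at B3LYP/def2-SVP//B3LYP-D3(BJ)/def2-SVP in the gas phase.

I close the list with a -21.0 kcal/mol reaction energy in electronic energy between the minima at the two ends of the path at M06-2X/def2-TZVP//B3LYP-D3(BJ)/def2-SVP in the gas phase.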